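`N#Cc1ccc([C:4]#[N+:9][O-:2])cc1.c1cncc([CH:7]=[CH2:1])c1>>N#Cc1ccc([C:4]2=[N:9][O:2][CH2:1][C@@H:7]2c2cccnc2)cc1`

`C[C:4]#[N+:9][O-:2].c1cncc([CH:7]=[CH2:1])c1>>C[C:4]1=[N:9][O:2][CH2:1][C@H:7]1c1cccnc1`

Taken from left to right as drawn, the one reaction is a 1,3-dipolar cycloaddition of a nitrile oxide to an alkene and so is the other.

The single change between the two reactions is the group on C4: a 4-cyanophenyl group in the 4-cyanophenyl member, a methyl group in the methyl member. The left-hand side of either member holds two molecules. One is the nitrile oxide, in which C4 is triply bonded to N9 and N9 is bonded to O2, with a formal positive charge on N9 and a formal negative charge on O2. The other is the alkene, whose C7 carries the pyridine ring and whose C1 is a methylene end. The right-hand side holds one neutral molecule, in which a five-membered ring runs through C4, N9, O2, C1 and C7. Two bonds form, C4-C7 and O2-C1, and they close this ring. C4-N9 drops to a double bond, and C7-C1 drops to a single bond. No link between two atoms is gone. On both sides the changed group stands directly on C4, an atom whose bonds change: on the left-hand side on the carbon of the nitrile oxide, on the right-hand side on the ring carbon double-bonded to N9. In the 4-cyanophenyl group, the cyano group stands further off, at the far end of the benzene ring from C4.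

Reactants and products keep their gas-phase structures, and the solvent model is applied to these in a single-point calculation; reaction energies are ranked with their signs, the more negative being the lower, and not ranked at 1.0 kcal/mol or less apart; neither the kind of energy nor the level changes: each number is an electronic reaction energy at B3LYP-D3(BJ)/def2-SVP; right-hand side less left-hand side, taken between the separate, relaxed molecules of the two sides: that is either member's reaction energy.

The 4-cyanophenyl member has a reaction energy of -42.3 kcal/mol in the gas phase, the methyl member one of -39.9 kcal/mol: a difference of 2.4 kcal/mol, and the 4-cyanophenyl member lies lower.

The reaction energies in a conductor-like polarizable continuum model of toluene are -42.2 kcal/mol (the 4-cyanophenyl member) and -39.4 kcal/mol (the methyl member); the difference comes to 2.8 kcal/mol, and the lower value belongs to the 4-cyanophenyl member.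

The difference, the methyl member's reaction energy less the 4-cyanophenyl member's, is what a formal exchange would cost or give: the methyl member's reaction forwards together with the 4-cyanophenyl member's backwards.

The 4-cyanophenyl member's reaction energy shifts by +0.1 kcal/mol between the gas phase and the conductor-like model of toluene; the methyl member's shifts by +0.5 kcal/mol; the difference was +2.4 kcal/mol and becomes +2.8 kcal/mol: a change of 0.4 kcal/mol.

For 865 pairs from 961 reactions of the class, 0.3 kcal/mol is the median size of a difference's change, 0.4 kcal/mol that of a reaction energy's shift; in eight pairs out of ten the change is 0.7 kcal/mol or less; of 624 pairs with a lower member in the gas phase, that member is still the lower in the conductor-like model of toluene in 589, the other one in none, and the call is too close in 35; that count includes this pair.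

In the case of one more pair from this class, take the difference as it stands in the gas phase and use that value in the conductor-like model of toluene: eight pairs out of ten stay within 0.7 kcal/mol; of the 624 ranked pairs the ranking survives in 589; the 0.3 kcal/mol of a difference compares with 0.4 kcal/mol for a reaction energy on its own: larger, though not double; what is measured is the change of medium, not the error of the continuum model.

In this pair the difference changes by 0.4 kcal/mol, within the rule's 0.7 kcal/mol; the 4-cyanophenyl member stays the lower member, in the gas phase and in the conductor-like model of toluene.

How often such an estimate holds was counted on some computed cases of the class; for further cases it may hold less often.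

With the geometries unchanged, a better level, ωB97M-V/def2-TZVP, gives gas-phase reaction energies of -49.6 kcal/mol for the 4-cyanophenyl member and -47.1 kcal/mol for the methyl member.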